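Each alkene carbon of `C/[CH:7]=[CH:4]\C`, C7 and C4, bears one methyl group and one hydrogen, and the two methyl groups are drawn on the same side of the double bond. The other reactant, `[CH:3]#[N+:8][CH2-:6]`, carries hydrogens on both of its carbons: C3 has one hydrogen and is triply bonded to N8, which bears the formal positive charge, and C6 is a methylene end with the formal negative charge, attached to N8. The atoms C3, N8 and C6 make a chain of three, and its two ends are the atoms that meet the alkene. The reaction as drawn is `[CH:3]#[N+:8][CH2-:6].C/[CH:7]=[CH:4]\C>>C[C@@H:7]1[CH:3]=[N:8][CH2:6][C@@H:4]1C`. The step drawn here, read from left to right, is a 1,3-dipolar cycloaddition of a nitrile ylide to an alkene. Two bonds form, C3-C7 and C6-C4, while C7-C4 drops to a single bond and C3-N8 drops to a double bond. C7, C3, N8, C6 and C4 then make up a five-membered ring, and the methyl groups stand on C7 and C4, the two stereocentres of the product as drawn.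

The saddle point and the minima on both sides were optimised at B3LYP-D3(BJ)/def2-SVP, and every other level is a single point on those geometries. What barrier does the level of the geometry assign to this addition? What do two other levels assign on those structures, and how far do their numbers differ from it? What reaction energy belongs to each level? The setting, unless another is named: electronic energy, B3LYP-D3(BJ)/def2-SVP, the gas phase, with a barrier measured from the separated molecules. For the level of the geometry, the calculation finds a 7.7 kcal/mol barrier at B3LYP-D3(BJ)/def2-SVP in the gas phase, in electronic energy, above the separated molecules. The first single point yields a 10.0 kcal/mol barrier at ωB97X-D/6-311+G(d,p)//B3LYP-D3(BJ)/def2-SVP in the gas phase, in electronic energy, above the separated molecules. The second single point comes to an 11.5 kcal/mol barrier at ωB97X-D/def2-TZVP//B3LYP-D3(BJ)/def2-SVP in the gas phase, in electronic energy, above the separated molecules.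

Now the reaction energies, in the same order of levels. The level of the geometry yields a -68.4 kcal/mol reaction energy at B3LYP-D3(BJ)/def2-SVP in the gas phase, in electronic energy, between the separate, relaxed molecules of the two sides. At the first single point, the calculation arrives at a -75.8 kcal/mol reaction energy at ωB97X-D/6-311+G(d,p)//B3LYP-D3(BJ)/def2-SVP in the gas phase, in electronic energy, between the separate, relaxed molecules of the two sides. The second single point comes to a -73.5 kcal/mol reaction energy at ωB97X-D/def2-TZVP//B3LYP-D3(BJ)/def2-SVP in the gas phase, in electronic energy, between the separate, relaxed molecules of the two sides.

How far do the two single-point barriers differ from the barrier at the level of the geometry? Going from B3LYP-D3(BJ)/def2-SVP to ωB97X-D/6-311+G(d,p)//B3LYP-D3(BJ)/def2-SVP, in electronic energy in the gas phase, raises the barrier, counted from the separated molecules, by 2.3 kcal/mol. For the second single point, going from B3LYP-D3(BJ)/def2-SVP to ωB97X-D/def2-TZVP//B3LYP-D3(BJ)/def2-SVP, in electronic energy in the gas phase, raises the barrier, counted from the separated molecules, by 3.8 kcal/mol.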